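Seeing `C[C:4](N)([CH3:3])[C:8](C)(C)[N:5](N)N>>C[C:4](N)([N:5](N)N)[C:8](C)(C)[CH3:3]`, one thinks at once of two groups trading places across the bond between the two central carbons. The structures show what moves. C3 is a methyl group on C4, and C4 also bears an amino group and a second methyl group. N5 stands on C8 and carries two amino groups, and C8 also bears two methyl groups. C4-C3 and C8-N5 break, while C8-C3 and C4-N5 form. At the transition state the reacting atoms form a ring of four atoms.

The forecaster reasoned that the migrating partners would decide the barrier. It reasoned that a methyl group would be a poor migrator because it would have to bridge two carbons with a single orbital. The forecaster argued that the nitrogen half of the shift would be easier because N5 would have a lone pair to lean on. It thought the amino group on C4 would help a little by donating into the carbon that loses the methyl group. The forecaster reasoned that two heavy groups moving at once through a compact array of four centres would set the height of the barrier. The forecaster pictured both groups bridged roughly midway across the central bond. It reasoned that the methyl group should stand farther from both carbons than the nitrogen. The stretched C4-C3 was therefore expected to be longer than the forming C4-N5 at the transition state. The rearrangement was expected to be nearly thermoneutral and symmetric in kind, so the transition state should lie centrally between reactant and product.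

The energies come next, under one convention: unless something else is named, an energy here is an electronic energy at M06-2X/def2-TZVP on geometries from B3LYP-D3(BJ)/def2-SVP in the gas phase, and a barrier is counted from the minimum at the reactant end of the path. A saddle point joins the two ends of the path, with a single imaginary frequency of 655i cm-1. The calculation assigns this step a barrier in electronic energy above the minimum at the reactant end of the path at M06-2X/def2-TZVP//B3LYP-D3(BJ)/def2-SVP in the gas phase that comes to 99.5 kcal/mol. The blind forecast of 55.0 kcal/mol for the barrier in electronic energy above the minimum at the reactant end of the path at M06-2X/def2-TZVP//B3LYP-D3(BJ)/def2-SVP in the gas phase was 44.5 kcal/mol too low.

The geometry of the saddle point answers the questions about the two bonds at C4. The path opens with C4-C3 at 1.54 Å at the reactant end of the path, and the optimised saddle point has C4-C3 at 2.25 Å at the transition state. The forecast of 2.10 Å for C4-C3 was 0.15 Å too short, which counts as a hit. On the nitrogen side of C4, the path closes with C4-N5 at 1.50 Å at the product end of the path, and the saddle point has C4-N5 at 2.54 Å at the transition state. The forecast of 2.00 Å for C4-N5 was 0.54 Å too short. The two bonds at C8 complete the geometry of that structure, with C8-C3 at 2.16 Å and C8-N5 at 2.41 Å. The guess that the methyl group would stand farther from both carbons than the nitrogen, and so that C4-C3 would be longer than C4-N5, did not hold.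

A second measure of the bonds comes from the electrons: the bond orders are of Wiberg's kind, in the IAO basis and the charges are IAO charges, at B3LYP-D3(BJ)/def2-SVP. How far has each bond come at the saddle point? The bond order of C4-N5 at the transition state, 0.03, is smaller than that of C8-C3, 0.36. The bond order of C4-C3 at the transition state, 0.25, and that of C8-N5, 0.21, are about the same. Set against the two ends of the path, C4-C3 has made 75% of its change in bond order at the transition state, and C8-N5 has made 80% of its change in bond order. Among the forming bonds, C8-C3 has made 36% of its change in bond order, and C4-N5 has made 3% of its change in bond order. The motion across the barrier has its own distribution: of the stretching of the four forming and breaking bonds in the imaginary mode, C8-C3 makes up 38%, and of the stretching of the four forming and breaking bonds in the imaginary mode, C8-N5 makes up 35%. The path runs in one stage, and along the path C8-C3 changes before C4-N5. Over all four bonds, the four forming and breaking bonds have made 48% of their change in bond order on average at the transition state. As to where the saddle point lies on the path, the blind forecast that the transition state would be central holds: the saddle point is central.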